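The ring of `O=[S:1]1(=O)[CH2:9][CH:4]=[CH:2][C@@H:7]1c1cccc(Cl)c1` has five atoms: S1, C9, C4, C2 and C7. S1 carries two oxygens, C9 is a methylene end, and C4 and C2 share the ring double bond. C7 bears one hydrogen and an aryl ring with a chlorine in the meta position. C9-S1 breaks and C7-S1 breaks. C9-C4 rises to a double bond, C2-C7 rises to a double bond, and C4-C2 drops to a single bond. What leaves is sulfur dioxide, `O=S=O`, and the four carbons remain as the diene `C=C/C=C/c1cccc(Cl)c1`.

From the structures one would expect the aryl group on C7 to ease the loss of sulfur dioxide relative to the parent ring. The forecaster reasoned that the carbon-sulfur bond at this benzylic position should be weaker. The remote chlorine should change this very little. The forecaster also judged the carbon-sulfur bonds of the sulfone to be rather weak. For the whole step, one would expect the two lost carbon-sulfur bonds to be offset by the conjugated diene and by the very stable sulfur dioxide. The forecaster concluded that the electronic reaction energy should lie on the uphill side.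

For the energies that now enter, the level is ωB97M-V/def2-TZVP//B3LYP-D3(BJ)/def2-SVP in the gas phase and the energies are given in electronic energy, unless something else is named; a barrier is counted from the reactant at its lowest located minimum. The calculation assigns the step a barrier in electronic energy above the reactant at its lowest located minimum at ωB97M-V/def2-TZVP//B3LYP-D3(BJ)/def2-SVP in the gas phase that comes to 29.5 kcal/mol. The blind forecast of 34.0 kcal/mol for the barrier in electronic energy above the reactant at its lowest located minimum at ωB97M-V/def2-TZVP//B3LYP-D3(BJ)/def2-SVP in the gas phase was 4.5 kcal/mol too high.

Zero-point energy is the vibrational energy that a molecule keeps even in its lowest vibrational state. With this term included, the step has a barrier in electronic energy with zero-point energy above the reactant at its lowest located minimum at ωB97M-V/def2-TZVP//B3LYP-D3(BJ)/def2-SVP in the gas phase that comes to 27.7 kcal/mol. The next kind is enthalpy, and going from electronic energy to enthalpy at B3LYP-D3(BJ)/def2-SVP in the gas phase lowers the barrier, counted from the reactant at its lowest located minimum, by 1.5 kcal/mol. The barrier then stands as a barrier in enthalpy above the reactant at its lowest located minimum at ωB97M-V/def2-TZVP//B3LYP-D3(BJ)/def2-SVP in the gas phase that comes to 28.1 kcal/mol. Free energy with all modes harmonic comes next, as a barrier in free energy (harmonic, 1 atm) above the reactant at its lowest located minimum at ωB97M-V/def2-TZVP//B3LYP-D3(BJ)/def2-SVP in the gas phase that comes to 26.8 kcal/mol. Treating the low modes by Grimme's scheme gives a barrier in free energy (low modes after Grimme, 1 atm) above the reactant at its lowest located minimum at ωB97M-V/def2-TZVP//B3LYP-D3(BJ)/def2-SVP in the gas phase that comes to 27.0 kcal/mol. The other standard state gives a barrier in free energy (harmonic, 1 M) above the reactant at its lowest located minimum at ωB97M-V/def2-TZVP//B3LYP-D3(BJ)/def2-SVP in the gas phase that comes to 26.8 kcal/mol and a barrier in free energy (low modes after Grimme, 1 M) above the reactant at its lowest located minimum at ωB97M-V/def2-TZVP//B3LYP-D3(BJ)/def2-SVP in the gas phase that comes to 27.0 kcal/mol.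

A second starting point is the minimum at the reactant end of the path, which yields a barrier in electronic energy above the minimum at the reactant end of the path at ωB97M-V/def2-TZVP//B3LYP-D3(BJ)/def2-SVP in the gas phase that comes to 29.4 kcal/mol.

The step as a whole comes with a 13.5 kcal/mol reaction energy in electronic energy between the separate, relaxed molecules of the two sides at ωB97M-V/def2-TZVP//B3LYP-D3(BJ)/def2-SVP in the gas phase. The blind forecast of 6.0 kcal/mol for the reaction energy in electronic energy between the separate, relaxed molecules of the two sides at ωB97M-V/def2-TZVP//B3LYP-D3(BJ)/def2-SVP in the gas phase was 7.5 kcal/mol too low.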